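Two groups stand beside the reacting atoms, and the case begins with where they sit. The alkene `FC(F)[C:5]1=[CH:8]CCC1` is a five-membered ring with one double bond. Of the two carbons of that double bond, C5 carries the difluoromethyl group and C8 carries a hydrogen. In the partner `C[C:2]#[N+:4][CH2-:3]`, the methyl group sits on C2, which is triple-bonded to N4. N4 in turn is joined to the methylene end C3, and the drawing puts the formal positive charge on N4 and the formal negative charge on C3.

C2 and C3 can pair with the two alkene carbons in two ways. One pairing, drawn as `C[C:2]#[N+:4][CH2-:3].FC(F)[C:5]1=[CH:8]CCC1>>C[C:2]1=[N:4][CH2:3][C@:5]2(C(F)F)CCC[C@H:8]12`, is the difluoromethyl-bearing carbon at unsubstituted carbon path, called here the unsubstituted-carbon path; C2-C8 and C3-C5 form along it, giving `CC1=NC[C@]2(C(F)F)CCC[C@H]12`. The other pairing, drawn as `C[C:2]#[N+:4][CH2-:3].FC(F)[C:5]1=[CH:8]CCC1>>C[C:2]1=[N:4][CH2:3][C@H:8]2CCC[C@@:5]12C(F)F`, is the difluoromethyl-bearing carbon at substituted carbon path, called here the substituted-carbon path; C2-C5 and C3-C8 form along it, giving `C[C:2]1=[N:4][CH2:3][C@H:8]2CCC[C@@:5]12C(F)F`. In both products the atoms C2, N4, C3, C5 and C8 close a new ring, C2-N4 drops to a double bond, and C5-C8 drops to a single bond.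

The forecaster reasoned that C3 would be the nucleophilic end of its molecule (probably a mistake, as in a simple nitrile ylide that end is usually the nitrile carbon, here C2) and would bond to the alkene carbon whose attack left negative charge where it could be borne. It reasoned that attack of C3 at C8 would place that charge on C5. It expected the two fluorines to stabilise the charge there. Attack of C3 at C5 should leave the charge on the bare C8. The forecaster judged that the substituted-carbon path would have the lower barrier.

What follows is electronic energy at ωB97M-V/def2-TZVP on geometries from B3LYP-D3(BJ)/def2-SVP in the gas phase, with each barrier counted from the separated molecules, wherever nothing else is named. For the two barriers, the blind forecast that the difluoromethyl-bearing carbon at substituted carbon path would have the lower barrier does not hold: the barrier in electronic energy above the separated molecules at ωB97M-V/def2-TZVP//B3LYP-D3(BJ)/def2-SVP in the gas phase on the difluoromethyl-bearing carbon at unsubstituted carbon path, 4.6 kcal/mol, and that on the difluoromethyl-bearing carbon at substituted carbon path, 4.0 kcal/mol, are about the same.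

Next comes the geometry of each saddle point, beginning with the distances between the ylide ends and their new partners. C2-C8 at the transition state of the difluoromethyl-bearing carbon at unsubstituted carbon path, 2.42 Å, is shorter than C3-C5, 2.58 Å. The rival pairing places its bonds on the opposite alkene carbons: C2-C5 at the transition state of the difluoromethyl-bearing carbon at substituted carbon path, 2.46 Å, is shorter than C3-C8, 2.54 Å. Progress along a bond is a separate question from its length, and here bond orders are Wiberg bond orders in the IAO basis, at B3LYP-D3(BJ)/def2-SVP. On that measure, C2-C8 and C3-C5 are about equally far along at the transition state of the difluoromethyl-bearing carbon at unsubstituted carbon path. The same question put to the rival pairing has this answer: at the transition state of the difluoromethyl-bearing carbon at substituted carbon path, C3-C8 and C2-C5 are about equally far along. Set side by side, the two paths are about the same in the mean share of their change in bond order that the two forming bonds have made and the synchronicity, all at the transition state, and the transition state is early in both paths.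

Now the two barriers can be set against each other directly: the barrier in electronic energy above the separated molecules at ωB97M-V/def2-TZVP//B3LYP-D3(BJ)/def2-SVP in the gas phase of the difluoromethyl-bearing carbon at substituted carbon path and that of the difluoromethyl-bearing carbon at unsubstituted carbon path lie 0.6 kcal/mol apart, which counts as about the same. As a verdict on the fork, the difluoromethyl-bearing carbon at substituted carbon path and the difluoromethyl-bearing carbon at unsubstituted carbon path lie too close to name a winner. At the product end of each path, the reaction energy in electronic energy between the separate, relaxed molecules of the two sides at ωB97M-V/def2-TZVP//B3LYP-D3(BJ)/def2-SVP in the gas phase on the difluoromethyl-bearing carbon at substituted carbon path, -79.6 kcal/mol, is higher than that on the difluoromethyl-bearing carbon at unsubstituted carbon path, -80.7 kcal/mol. A second pair of barriers stands beside the first: the barrier in electronic energy above the separated molecules at B3LYP-D3(BJ)/def2-SVP in the gas phase on the difluoromethyl-bearing carbon at unsubstituted carbon path, 0.9 kcal/mol, and that on the difluoromethyl-bearing carbon at substituted carbon path, 0.1 kcal/mol, are about the same.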